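The forecaster had the drawn structures, the list of bonds that change, the level and the medium to look at. It had no calculated barrier, no length and no charge. The step as drawn is `O=[N+]([O-])/[CH:8]=[CH:9]/[O:3][CH2:4][C:6]#[CH:1]>>O=[N+]([O-])[C@@H:8]([CH:1]=[C:6]=[CH2:4])[CH:9]=[O:3]`.

As drawn, from left to right, this step is a propargyl Claisen-type [3,3]-sigmatropic rearrangement to an allene.

On the left, a nitro group sits on C8, and C8 is double-bonded to C9. C9 carries O3, and O3 leads through the methylene carbon C4 to C6, which is triple-bonded to the terminal carbon C1. In the same step C8-C1 forms and O3-C4 breaks. C9-O3 rises to a double bond and C8-C9 drops to a single bond. C4-C6 rises to a double bond, and the triple bond C6-C1 ends as the second double bond of the allene. C9 ends up as an aldehyde carbon. C8 ends up bearing the nitro group, that aldehyde carbon and the allene through C1. The reacting atoms C8, C9, O3, C4, C6 and C1 make up a ring of six atoms at the transition state.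

The forecaster reasoned that the transition state would carry separated charge. It pictured the vinyl ether half as something like an enolate and the propargyl half as something like a budding cation. It reasoned that the nitro group on C8 would stabilise the negative end and bring the barrier down. It thought the propargyl half would support positive charge less well than an allyl half, and it expected the new bond to an alkyne carbon to add to the cost. The forecaster judged that the nitro effect should tip the balance and that the barrier would land on the low side.

The forecaster argued that the new carbonyl at C9-O3 would release energy and would pull the transition state toward the reactant side. The forecaster concluded that the coupling of the breaking and forming bonds should still keep the saddle point central. It reasoned that the nitro group's help to the enolate part would favour a dissociative structure. The forecaster expected O3-C4 to be stretched a good way and C8-C1 to be still long.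

Now the calculation. The saddle point has a single imaginary frequency of 501i cm-1, and the path runs in one stage.

Energies come next. Unless something else is named, an energy here is an electronic energy at ωB97M-V/def2-TZVP on geometries from B3LYP-D3(BJ)/def2-SVP in the gas phase, and a barrier is counted from the minimum at the reactant end of the path. Keeping the structures of the saddle point and of the minima on both sides as B3LYP-D3(BJ)/def2-SVP gave them, the barrier in electronic energy above the minimum at the reactant end of the path in the gas phase is 29.6 kcal/mol at B3LYP-D3(BJ)/def2-SVP, 29.5 kcal/mol at B3LYP/6-31G(d), 34.6 kcal/mol at M06-2X/6-31G(d), 35.5 kcal/mol at M06-2X/def2-TZVP and 33.9 kcal/mol at ωB97M-V/def2-TZVP. The blind forecast of 29.0 kcal/mol for the barrier in electronic energy above the minimum at the reactant end of the path at ωB97M-V/def2-TZVP//B3LYP-D3(BJ)/def2-SVP in the gas phase lies 4.9 kcal/mol under the calculated value. The step as a whole comes with a -16.7 kcal/mol reaction energy in electronic energy between the minima at the two ends of the path at ωB97M-V/def2-TZVP//B3LYP-D3(BJ)/def2-SVP in the gas phase.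

Back to the ring, and to the ether link. The optimised reactant has O3-C4 at 1.43 Å at the reactant end of the path, and the saddle point has O3-C4 at 1.84 Å at the transition state. The forecast of 1.95 Å for O3-C4 is 0.11 Å longer than the calculated value and counts as a hit.

On the carbon side, the saddle point has C8-C1 at 2.20 Å, and the finished bond stands as C8-C1 at 1.51 Å at the product end of the path. The blind forecast of 2.25 Å for C8-C1 at the transition state is 0.05 Å longer than the calculated value and counts as a hit.

How far have the bonds come at that point? The bond orders are of Wiberg's kind, in the IAO basis and the charges are IAO charges, at B3LYP-D3(BJ)/def2-SVP. The two bonds that form and break appear as C8-C1 with a bond order of 0.31 at the transition state and O3-C4 with a bond order of 0.48. Across the vinyl ether part the structure has C9-O3 with a bond order of 1.42 and C8-C9 with a bond order of 1.42. Across the propargyl part it has C4-C6 with a bond order of 1.37 and C6-C1 with a bond order of 2.46.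

Then the motion over the saddle. C8-C1 makes up 46% of the stretching of the two forming and breaking bonds in the imaginary mode, and O3-C4 makes up 54% of the stretching of the two forming and breaking bonds in the imaginary mode. Turning to progress, C8-C1 stands at 31% of its change in bond order at the transition state, and O3-C4 stands at 47% of its change in bond order. On average the two forming and breaking bonds stand at 39% of their change in bond order, and the structure has a synchronicity of 0.79 at the transition state. The blind forecast that the transition state would be central does not hold: the saddle point is early.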